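`O=[N+]([O-])c1cccc([C@H:8]([CH:5]=[CH2:4])[S:6][C:3]#[N:1])c1>>O=[N+]([O-])c1cccc(/[CH:8]=[CH:5]/[CH2:4][N:1]=[C:3]=[S:6])c1`

`C1CCC([C@@H:8]([CH:5]=[CH2:4])[S:6][C:3]#[N:1])C1>>C1CCC(/[CH:8]=[CH:5]/[CH2:4][N:1]=[C:3]=[S:6])C1`

Taken from left to right as drawn, each of the two reactions is a [3,3]-sigmatropic rearrangement of an allylic cyanate or thiocyanate to an isocyanate or isothiocyanate.

The single change between the two structures is the group on C8: a benzene ring bearing a nitro group in the 3-nitrophenyl member, a saturated ring of five carbons in the cyclopentyl member. Left-hand side of each reaction: an allylic thiocyanate. C8 carries that group, one hydrogen, S6 and the vinyl group made of C5 and C4, and S6 carries the cyano group made of C3 and N1. Right-hand side: an allylic isothiocyanate. C4 is a methylene carbon bonded to N1, the chain N1, C3, S6 is the isothiocyanate group, and C8 and C5 are the two carbons of the alkene.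

Bonds, told once for both members: N1-C4 forms and S6-C8 breaks. C3-S6 rises to a double bond, and so does C8-C5. C5-C4 drops to a single bond. N1-C3, a triple bond on the left, is a double bond on the right.

Where the changed group stands: on both sides it is bonded directly to C8, an atom whose bonds change. On the left that atom holds S6; on the right it is an alkene carbon, two bonds away from C4. In the 3-nitrophenyl member the nitro group is meta to the ring carbon bonded to C8.

What is compared throughout is the reaction energy at B3LYP-D3(BJ)/def2-SVP in the gas phase; the same structures, optimised at B3LYP-D3(BJ)/def2-SVP, are used for both kinds of energy, and the harmonic frequencies come from that level; right-hand side less left-hand side, taken between the reactant and the product, each at its lowest located minimum: that is either member's reaction energy; lower means further towards the negative; at 1.0 kcal/mol or less apart, two reaction energies are too close to call; in the free energies the temperature is 298.15 K and each molecule is an ideal gas at 1 atm.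

In electronic energy the 3-nitrophenyl member shows a reaction energy of -17.7 kcal/mol, the cyclopentyl member one of -12.3 kcal/mol; the difference comes to 5.4 kcal/mol, and the lower value belongs to the 3-nitrophenyl member.

For the reaction energy in free energy the calculation returns -17.6 kcal/mol for the 3-nitrophenyl member and -12.8 kcal/mol for the cyclopentyl member, so that the 3-nitrophenyl member lies 4.8 kcal/mol lower.

On paper, the cyclopentyl member's reaction forwards and the 3-nitrophenyl member's backwards add up to an exchange, whose energy is the cyclopentyl member's reaction energy less the 3-nitrophenyl member's.

From electronic energy to free energy, +0.1 kcal/mol is the shift of the 3-nitrophenyl member's reaction energy and -0.5 kcal/mol that of the cyclopentyl member's: the difference goes from +5.4 kcal/mol to +4.8 kcal/mol, a change of 0.6 kcal/mol.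

From 154 reactions of this class 211 pairs were formed and counted: this change of the kind of energy shifts a reaction energy by 0.6 kcal/mol and the difference within a pair by 0.7 kcal/mol, median sizes; in eight pairs out of ten the difference changes by at most 1.3 kcal/mol; of 152 pairs with a lower member in electronic energy, that member is still the lower in free energy in 122, the other one in none, and the call is too close in 30; this pair was itself counted for the class.

On a further pair from this class, take the difference as it stands in electronic energy and use that value in free energy: eight pairs out of ten stay within 1.3 kcal/mol; the ranking is kept in 122 of 152 ranked pairs; here the difference is no steadier than a single reaction energy, whose median shift is 0.6 kcal/mol against 0.7 kcal/mol; the accuracy of the harmonic treatment is not what these counts test.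

Held against that rule, this pair's difference changes by 0.6 kcal/mol, within the rule's 1.3 kcal/mol; the ranking is the same both times: the 3-nitrophenyl member lies lower in electronic energy and in free energy.

How often such an estimate holds was counted on some computed cases of the class; for further cases it may hold less often.

The electronic reaction energies are better taken from ωB97M-V/def2-TZVP, which on the same geometries gives -8.4 kcal/mol for the 3-nitrophenyl member and -4.4 kcal/mol for the cyclopentyl member.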